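Groups come first. I read the reactant, `[H]/[N:9]=[C:1](\[CH:3]=O)[CH:6]=[C:8](N)N`. C1 carries the formyl carbon C3 and a double bond to N9, and N9 bears one hydrogen. C6 stands next to C1 and is double-bonded to C8. C8 carries two amino groups and lies two bonds from C1.

Now the other side, `N[C:8](N)([CH:3]=O)[CH:6]=[C:1]=[NH:9]`. Here C3 stands on C8, beside the two amino groups. The formyl group has changed its carbon, with C6 between the old place and the new one. I commit to the bookkeeping. C8-C3 forms. C1-C3 breaks. C1-C6 rises to a double bond. C8-C6 drops to a single bond. At the saddle point, four of the five labelled atoms form a ring, and C1-N9, a bond that changes only in its computed order, lies outside it.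

The saddle point and the minima on both sides were optimised at B3LYP-D3(BJ)/def2-SVP. Every other level here is a single point on those geometries. I have three questions. How high is this saddle point? How far does its barrier differ from level to level? What separates the two ends of the path at each level?

Unless something else is named, an energy here is an electronic energy at B3LYP-D3(BJ)/def2-SVP in the gas phase, and a barrier is counted from the minimum at the reactant end of the path. I begin with the level of the geometries, which gives a barrier of 73.5 kcal/mol in electronic energy above the minimum at the reactant end of the path at B3LYP-D3(BJ)/def2-SVP in the gas phase. The first single point returns a barrier of 74.8 kcal/mol in electronic energy above the minimum at the reactant end of the path at B3LYP/def2-SVP//B3LYP-D3(BJ)/def2-SVP in the gas phase. The second brings a barrier of 74.1 kcal/mol in electronic energy above the minimum at the reactant end of the path at M06-2X/def2-TZVP//B3LYP-D3(BJ)/def2-SVP in the gas phase. The third brings a barrier of 74.5 kcal/mol in electronic energy above the minimum at the reactant end of the path at ωB97M-V/def2-TZVP//B3LYP-D3(BJ)/def2-SVP in the gas phase.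

Now the two ends of the path, in the same order of levels. I start with a reaction energy of 27.3 kcal/mol in electronic energy between the minima at the two ends of the path at B3LYP-D3(BJ)/def2-SVP in the gas phase. Beside it I write a reaction energy of 27.7 kcal/mol in electronic energy between the minima at the two ends of the path at B3LYP/def2-SVP//B3LYP-D3(BJ)/def2-SVP in the gas phase. The next entry is a reaction energy of 20.4 kcal/mol in electronic energy between the minima at the two ends of the path at M06-2X/def2-TZVP//B3LYP-D3(BJ)/def2-SVP in the gas phase. I close this set with a reaction energy of 20.7 kcal/mol in electronic energy between the minima at the two ends of the path at ωB97M-V/def2-TZVP//B3LYP-D3(BJ)/def2-SVP in the gas phase.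

Back to the barrier, for the differences. I hold each single point against the level of the geometries, one at a time. Set against B3LYP-D3(BJ)/def2-SVP, B3LYP/def2-SVP//B3LYP-D3(BJ)/def2-SVP raises the barrier, counted from the minimum at the reactant end of the path, by 1.2 kcal/mol, both in electronic energy in the gas phase. That settles the first one, and I go on to the second. Set against B3LYP-D3(BJ)/def2-SVP, M06-2X/def2-TZVP//B3LYP-D3(BJ)/def2-SVP moves the barrier, counted from the minimum at the reactant end of the path, by 0.5 kcal/mol, which counts as about the same, both in electronic energy in the gas phase. One single point remains. Set against B3LYP-D3(BJ)/def2-SVP, ωB97M-V/def2-TZVP//B3LYP-D3(BJ)/def2-SVP moves the barrier, counted from the minimum at the reactant end of the path, by 0.9 kcal/mol, which counts as about the same, both in electronic energy in the gas phase.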